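Which bonds, named by their atom labels, have to be made and broken in `[CH:1]#[N+:2][S-:9].COC(=O)[C:8]#[C:7]C(C)(C)C>>COC(=O)[c:8]1[cH:1][n:2][s:9][c:7]1C(C)(C)C`?

As drawn, from left to right, this step is a 1,3-dipolar cycloaddition of a nitrile sulfide to an alkyne.

Two bonds form: C1-C8 joins the end carbon of the nitrile sulfide to one alkyne carbon, and S9-C7 joins its sulfur to the other alkyne carbon. No bond is drawn as breaking. C1-N2 and C8-C7, each a triple bond in its reactant, stand in the product as ring bonds.

What does each molecule carry at those atoms? In the nitrile sulfide `[CH:1]#[N+:2][S-:9]`, C1 bears one hydrogen, N2 bears a formal positive charge, and S9, bonded to N2, bears a formal negative charge. In the alkyne `COC(=O)[C:8]#[C:7]C(C)(C)C`, C8 bears the methyl ester group through its carbonyl carbon, and C7 bears the tert-butyl group.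

What is drawn at the end? The product `COC(=O)[c:8]1[cH:1][n:2][s:9][c:7]1C(C)(C)C` has no formal charges, and C1, N2, S9, C7 and C8 make up its five-membered ring, with the ester group and the tert-butyl group on neighbouring ring carbons.

Barriers are told in electronic energy, at B3LYP-D3(BJ)/def2-SVP; a solvent model enters by single points alone, on the geometries optimised in the gas phase; barriers are heights above the separated molecules.

In the gas phase this step's barrier is 3.1 kcal/mol; in a conductor-like polarizable continuum model of toluene it is 5.1 kcal/mol; that makes a shift of +2.0 kcal/mol.

Across the 413 steps counted in this class, the same change of medium shifts the barrier by +1.3 kcal/mol in the median, and by +1.0 kcal/mol to +2.0 kcal/mol in eight of ten; this step is one of the counted; it lies at the upper edge of that span.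

If a further step of this class is in question, the estimate of the barrier in the conductor-like model of toluene is the value in the gas phase plus 1.3 kcal/mol; that estimate has a margin of 0.7 kcal/mol, the farthest that the span runs from its median; what the margin covers is the shift's spread among the counted steps, not a model's error; with 0.7 kcal/mol of margin on 1.3 kcal/mol, eight cases of ten share the sign of the shift, while its size runs from +1.0 kcal/mol to +2.0 kcal/mol.

For the step at hand, 3.1 kcal/mol plus 1.3 kcal/mol gives 4.4 kcal/mol, and the calculation in the conductor-like model of toluene has 5.1 kcal/mol, a distance of 0.7 kcal/mol, inside the margin; the barrier in the gas phase, left as it is, lies 2.0 kcal/mol from the value computed in the conductor-like model of toluene.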